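Which bonds change in the ring opening `c1c[c:6]2[c:2]([cH:4][cH:9]1)[CH2:3][C@H:5]2C1CC1>>c1c/[c:6](=[CH:5]\C2CC2)[c:2](=[CH2:3])[cH:4][cH:9]1`, and how high is the barrier of this step?

The bond that has to be broken is C3-C5, and no bond between unlinked atoms has to be made; the other five changes are changes of bond order. In the reactant, a benzene ring is fused to a four-membered ring made of C2, C3, C5 and C6. C2 and C6 are the two fusion carbons, shared by both rings. C3 is a methylene carbon. C5 carries one hydrogen and the cyclopropyl group, and it is the one stereocentre of the reactant.

C3-C5 joins the two saturated carbons of the four-membered ring, so C3-C5 breaks and that ring opens. C3 then has C2 as its one carbon neighbour, and C5 keeps C6 and the cyclopropyl group. Each of the two carbons takes up a double bond to its fusion carbon: C3-C2 rises to a double bond, and C6-C5 rises to a double bond. The fusion carbons cannot also keep their double-bond share inside the six-membered ring. The fusion bond C6-C2 drops to a single bond, and C2-C4 drops to a single bond. Next along the ring, C9-C4 rises to a double bond. The product, `[CH2:3]=[c:2]1[cH:4][cH:9]cc/[c:6]1=[CH:5]\C1CC1`, is a six-membered ring with two exocyclic double bonds on neighbouring carbons, one to C3 and one to C5, and two double bonds inside the ring, of which one joins C9 and C4 and the other joins the two unlabelled ring carbons. The cyclopropyl group stands unchanged on both sides of the arrow.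

No structure was relaxed in a solvent: each number there rests on single points at the gas-phase geometries and is set against the gas phase; energies are electronic, at B3LYP-D3(BJ)/def2-SVP, the barrier counted from the minimum at the reactant end of the path; 0.5 kcal/mol or less counts as about the same. For the cleavage of C3-C5 the calculation finds a barrier of 36.9 kcal/mol in the gas phase. In acetonitrile the conductor-like model lowers the barrier by 0.6 kcal/mol and SMD lowers it by 0.1 kcal/mol: the second counts as about the same as in the gas phase. In toluene the conductor-like model lowers the barrier by 0.3 kcal/mol and SMD raises it by 0.4 kcal/mol: both count as about the same as in the gas phase. Acetonitrile and toluene leave the barrier about where the other does, 0.3 kcal/mol apart, both in the conductor-like model. By charge is meant the IAO charge. The labelled atoms as drawn are the fusion carbons C2 and C6, the methylene carbon C3, the cyclopropyl-bearing carbon C5 and the ring carbons C4 and C9, and the bonds that change at them are C3-C5, C3-C2, C6-C5, C6-C2, C2-C4 and C9-C4. The labelled atoms bear 0.12 e more charge, whatever its sign, at the transition state than at the reactant end of the path. In every 100 steps computed alike whose labelled atoms bear over 0.10 e more charge, signs aside, at the transition state, acetonitrile in the conductor-like model lowers the barrier in 64, raises it in 15 and leaves it about the same in 21: this step belongs to the 64 with the lower barrier; in SMD acetonitrile leaves this step's barrier about the same.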